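`[CH2:2]=[S+:5][O-:4].C[C:9]#[C:1]C>>C[C:9]1=[C:1](C)[O:4][S:5][CH2:2]1`

`C[C:2](C)=[S+:5][O-:4].C[C:9]#[C:1]C>>C[C:2]1(C)[S:5][O:4][C:1](C)=[C:9]1C`

The two reactions drawn here belong to one class: read from left to right, each is a 1,3-dipolar cycloaddition of a sulfine (a thiocarbonyl oxide) to an alkyne.

The hydrogen member and the methyl member share one alkyne: a carbon-carbon triple bond, C9-C1, with a methyl group on each end. They also share the working part of the sulfine: a chain of C2, S5 and O4, with a double bond from C2 to S5, a positive formal charge on S5 and a negative one on O4. In each reaction, two bonds form: C2-C9 and O4-C1. No bond breaks outright. C2-S5 drops to a single bond, and C9-C1 ends as a double bond. The one change sits on C2: the hydrogen member has two hydrogens there, the methyl member two methyl groups. That places it directly on an atom that takes a new bond. Each product is a five-membered ring of C2, S5, O4, C1 and C9, with the alkyne's methyl groups still on C1 and C9. In the hydrogen member's product C2 is a methylene; in the methyl member's product it carries two methyl groups.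

Either member's barrier starts from the separated molecules; the kind of energy and the medium stay the same throughout: electronic energy, in the gas phase; no structure is optimised anew for either level: the geometries are those of B3LYP-D3(BJ)/def2-SVP; no lower barrier is named where the two lie within 1.0 kcal/mol.

At B3LYP-D3(BJ)/def2-SVP, the hydrogen member has a barrier of 13.4 kcal/mol and the methyl member one of 16.4 kcal/mol; the gap is 3.0 kcal/mol, and the lower barrier is the hydrogen member's.

For the hydrogen member the barrier at ωB97M-V/def2-TZVP is 23.3 kcal/mol, for the methyl member it is 26.0 kcal/mol, a gap of 2.7 kcal/mol with the hydrogen member as the lower.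

Between B3LYP-D3(BJ)/def2-SVP and ωB97M-V/def2-TZVP the two barriers move by +9.9 kcal/mol (the hydrogen member) and +9.6 kcal/mol (the methyl member): the gap (the methyl member's barrier less the hydrogen member's) goes from +3.0 kcal/mol to +2.7 kcal/mol and so moves by 0.3 kcal/mol.

Over 562 counted pairs, made of 457 reactions of this class, the sizes of the moves have these medians: 10.3 kcal/mol for a barrier, 0.5 kcal/mol for a gap; for eight of ten gaps the move is 1.1 kcal/mol or less; counted over the 276 pairs whose gap is called at B3LYP-D3(BJ)/def2-SVP: the same order at ωB97M-V/def2-TZVP in 214, the other order in none, too close to call in 62; this pair is among those counted.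

For a further pair of this class, the gap at B3LYP-D3(BJ)/def2-SVP stands for the gap at ωB97M-V/def2-TZVP, give or take 1.1 kcal/mol in eight cases of ten; a barrier by itself moves by 10.3 kcal/mol in the median, at least twice as far as a gap (0.5 kcal/mol); how true either level is lies outside these numbers.

For this pair the gap's move is 0.3 kcal/mol: within the 1.1 kcal/mol of eight in ten; the hydrogen member has the lower barrier at B3LYP-D3(BJ)/def2-SVP and at ωB97M-V/def2-TZVP alike: the order holds.

How often such an estimate holds was counted on some computed cases of the class; for further cases it may hold less often.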